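The forecaster in this case had the structures of the two molecules, the bonds that change, the level, the medium and the question put to it. It had no number of the calculation, neither an energy nor a distance. The reaction placed before it is `c1ccc([N+:2](=[CH2:9])[O-:4])cc1.C1C[CH:5]=[CH:1]1>>c1ccc([N:2]2[CH2:9][C@H:1]3CC[C@H:5]3[O:4]2)cc1`. As drawn, from left to right, this step is a 1,3-dipolar cycloaddition of a nitrone to an alkene. Partner A is `[CH2:9]=[N+:2]([O-:4])c1ccccc1`, which bears N2, O4 and C9, and partner B is `[CH:5]1=[CH:1]CC1`, which bears C1 and C5.

The drawing alone gives a good deal. In partner A a phenyl group stands on N2, which bears a formal positive charge, O4 bears a formal negative charge, and C9 is a methylene end joined to N2 by a double bond. Partner B is a four-membered ring with a double bond between C1 and C5. Two bonds form, C9-C1 and O4-C5, so a five-membered ring closes that holds N2, C9, C1, C5 and O4 and shares C1-C5 with the four-membered ring. C9-N2 drops to a single bond, and C1-C5 drops to a single bond. What the drawing leaves open is how high the barrier stands, how long the two new contacts are at the saddle point, and how much of the change has happened there.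

The forecaster reasoned that the methylene end would leave the approach to C9 open, since that carbon carried only hydrogens. It reasoned that the distorted geometry of partner B would call for less deformation on the way to the transition state than an ordinary alkene would need. The forecaster reasoned that the two new bonds would form nearly in step, since neither partner carried a strong donor or acceptor group. The forecaster reasoned from a typical barrier for this kind of dipole and trimmed it for the distorted ring and the unsubstituted carbon. It expected an early transition state, with both partners still distant from their product geometry.

In the calculation, the path runs in one stage. The saddle point in question is the exo one. Its optimised structure has a C9-C1 distance of 2.23 Å at the transition state. The forecast of 2.20 Å for C9-C1 proved 0.03 Å too short, which counts as a hit. The other new contact comes out as an O4-C5 distance of 2.23 Å. The forecast of 2.25 Å for O4-C5 proved 0.02 Å too long, which counts as a hit. The same two bonds stand at a C9-C1 distance of 1.54 Å at the product end of the path and an O4-C5 distance of 1.44 Å.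

Distances alone leave open how much of the bonding has changed at the saddle point, and here bond orders are Wiberg bond orders in the IAO basis and charges are IAO charges, at B3LYP-D3(BJ)/def2-SVP. The two new bonds carry a bond order of 0.34 for C9-C1 at the transition state and a bond order of 0.27 for O4-C5. The calculation also has a bond order of 1.37 for C9-N2, a bond order of 1.54 for C1-C5 and a bond order of 1.22 for N2-O4. The two forming bonds have made 31% of their change in bond order on average. The blind forecast that the transition state would be early holds: the saddle point is early. Between the molecules, partner A has taken up 0.04 e of charge at the transition state, and partner B has given up 0.04 e of charge at the transition state.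

The energies come next, and the level is ωB97M-V/def2-TZVP//B3LYP-D3(BJ)/def2-SVP in the gas phase, the energies are given in electronic energy and a barrier is counted from the separated molecules, unless something else is named. The deformation of each molecule on the way to the saddle point has its price: the electronic distortion energy of partner A at B3LYP-D3(BJ)/def2-SVP in the gas phase, 8.6 kcal/mol, is larger than that of partner B, 6.1 kcal/mol. Against that price stands an electronic interaction energy of -12.7 kcal/mol between the two distorted partners at the transition state at B3LYP-D3(BJ)/def2-SVP in the gas phase. The step as a whole comes to a reaction energy of -47.0 kcal/mol at ωB97M-V/def2-TZVP//B3LYP-D3(BJ)/def2-SVP in the gas phase, in electronic energy, between the separate, relaxed molecules of the two sides. For the climb itself, keeping the structures of the saddle point and of the minima on both sides as B3LYP-D3(BJ)/def2-SVP gave them, the barrier in electronic energy above the separated molecules in the gas phase is 4.8 kcal/mol at PBE0-D3(BJ)/def2-TZVP, 4.8 kcal/mol at ωB97X-D/def2-SVP, 9.0 kcal/mol at ωB97X-D/def2-TZVP and 7.5 kcal/mol at ωB97M-V/def2-TZVP. The blind forecast of 11.0 kcal/mol for the barrier in electronic energy above the separated molecules at ωB97M-V/def2-TZVP//B3LYP-D3(BJ)/def2-SVP in the gas phase proved 3.5 kcal/mol too high.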